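What exactly do I quote as "the barrier" of this step, `CCC1=[C:10](C(=O)OC)[C@H:8]2[N:1]=[N:4][C@:2]1(C)[N:3]=[N:9]2>>CCc1[c:2](C)[n:4][n:1][cH:8][c:10]1C(=O)OC.[N:9]#[N:3]`?

Start with the bonds, since every energy belongs to them. Two bonds have to break, C2-N3 and N9-C8, and no new link between separate atoms has to be made. Look at how the reactant is built. C2 and C8 are its two bridgehead carbons, and three bridges of two atoms each join them: N3 and N9, then N4 and N1, then a carbon pair made of C10 and its ethyl-bearing neighbour. C2 carries the methyl group, C10 carries the ester group, and C8 carries a hydrogen. Cut the two marked bonds and the N3 and N9 bridge leaves as dinitrogen, with N3-N9 going from drawn double to triple. The other two bridges remain as a six-membered ring. In that ring, C2-N4, C8-N1 and C8-C10, all drawn single in the reactant, gain double-bond character.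

The step drawn here, read from left to right, is a retro-Diels-Alder loss of dinitrogen from the bicyclic adduct of an azine and an alkyne.

What is open, then? How high does the saddle point stand above the reactant? Does that height stay put when the same structures are given to other levels? Does it move when a continuum solvent surrounds the molecule? And where does the step end?

A barrier becomes a number once its terms are named, and here are the terms we will use: what follows is electronic energy at ωB97M-V/def2-TZVP on geometries from B3LYP-D3(BJ)/def2-SVP in the gas phase wherever nothing else is named, with each barrier counted from the reactant at its lowest located minimum. With that agreed, the calculation places this step at a barrier of 2.2 kcal/mol in electronic energy above the reactant at its lowest located minimum at ωB97M-V/def2-TZVP//B3LYP-D3(BJ)/def2-SVP in the gas phase.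

Next, keep the structures and change the method that assigns them an energy. With the saddle point and the minima on both sides kept as optimised at B3LYP-D3(BJ)/def2-SVP, the barrier in electronic energy above the reactant at its lowest located minimum in the gas phase comes to 1.3 kcal/mol at B3LYP-D3(BJ)/def2-SVP, 1.3 kcal/mol at B3LYP-D3(BJ)/6-31G(d), 2.7 kcal/mol at PBE0-D3(BJ)/def2-SVP and 2.2 kcal/mol at ωB97M-V/def2-TZVP.

Now take each comparison against the level that supplied the geometries, in turn. In electronic energy in the gas phase, the change from B3LYP-D3(BJ)/def2-SVP to B3LYP-D3(BJ)/6-31G(d)//B3LYP-D3(BJ)/def2-SVP moves the barrier, counted from the reactant at its lowest located minimum, by 0.0 kcal/mol, which counts as about the same. In electronic energy in the gas phase, the change from B3LYP-D3(BJ)/def2-SVP to PBE0-D3(BJ)/def2-SVP//B3LYP-D3(BJ)/def2-SVP raises the barrier, counted from the reactant at its lowest located minimum, by 1.4 kcal/mol.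

The last variation is the medium, with four continuum descriptions spread over two solvents. Take the first solvent through its two models. Going from the gas phase to a conductor-like polarizable continuum model of acetonitrile at B3LYP-D3(BJ)/def2-SVP, in electronic energy, moves the barrier, counted from the reactant at its lowest located minimum, by 0.1 kcal/mol, which counts as about the same. Going from the gas phase to the SMD (solvation model based on density) continuum model of acetonitrile at B3LYP-D3(BJ)/def2-SVP, in electronic energy, moves the barrier, counted from the reactant at its lowest located minimum, by 0.3 kcal/mol, which counts as about the same.

The second solvent goes through the same two models. Going from the gas phase to a conductor-like polarizable continuum model of toluene at B3LYP-D3(BJ)/def2-SVP, in electronic energy, moves the barrier, counted from the reactant at its lowest located minimum, by 0.1 kcal/mol, which counts as about the same. Going from the gas phase to the SMD (solvation model based on density) continuum model of toluene at B3LYP-D3(BJ)/def2-SVP, in electronic energy, moves the barrier, counted from the reactant at its lowest located minimum, by 0.1 kcal/mol, which counts as about the same.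

That leaves the far end of the path, where the ring and dinitrogen have parted. The step has a -58.4 kcal/mol reaction energy in electronic energy between the minima at the two ends of the path at B3LYP-D3(BJ)/def2-SVP in the gas phase. The path shows a -60.2 kcal/mol reaction energy in electronic energy between the minima at the two ends of the path at ωB97M-V/def2-TZVP//B3LYP-D3(BJ)/def2-SVP in the gas phase.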